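`c1cncc([CH2:9]/[CH:8]=[CH:4]\[CH:5]=[CH2:3])c1`

Two bonds carry this step. H9-C9 breaks at the carbon next to the pyridine ring, and H9-C3 forms at the methylene end of the chain. Written out with labels, the change is `c1cncc([CH2:9]/[CH:8]=[CH:4]\[CH:5]=[CH2:3])c1>>c1cncc(/[CH:9]=[CH:8]/[CH:4]=[CH:5]\[CH3:3])c1`.

In the starting material `[CH2:3]=[CH:5]/[CH:4]=[CH:8]\[CH2:9]c1cccnc1`, C9 holds H9 and links the ring to the chain C8, C4, C5, C3. Moving H9 from one end of that five-carbon stretch to the other reshuffles the double bonds between them. C9-C8 rises to a double bond, and C4-C5 rises to a double bond. C8-C4 drops to a single bond, and C5-C3 drops to a single bond. The product `[CH3:3]/[CH:5]=[CH:4]\[CH:8]=[CH:9]\c1cccnc1` carries a methyl group at C3, and its diene is now attached directly to the pyridine ring through C9.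

A synthetic chemist who meets a barrier for a hydrogen shift like this one in a paper meets it at some level of theory. Here the saddle point and the minima on both sides were optimised at B3LYP-D3(BJ)/def2-SVP, and each other level was applied to those same structures as a single point. How high is the climb to the saddle point? By how much does the number differ when the energy is taken at another level?

To fix the convention, what follows is electronic energy at B3LYP-D3(BJ)/def2-SVP in the gas phase wherever nothing else is named, with each barrier counted from the reactant at its lowest located minimum.

The shifts come before the barriers themselves, starting with the two levels that share one functional name and differ in basis set. For this saddle point, in electronic energy in the gas phase, the change from B3LYP-D3(BJ)/def2-SVP to M06-2X/6-31G(d)//B3LYP-D3(BJ)/def2-SVP raises the barrier, counted from the reactant at its lowest located minimum, by 3.1 kcal/mol. With the other basis set of that pair, in electronic energy in the gas phase, the change from B3LYP-D3(BJ)/def2-SVP to M06-2X/6-311+G(d,p)//B3LYP-D3(BJ)/def2-SVP raises the barrier, counted from the reactant at its lowest located minimum, by 3.7 kcal/mol.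

Two levels remain, both with a triple-zeta basis set by name. For one of them, in electronic energy in the gas phase, the change from B3LYP-D3(BJ)/def2-SVP to PBE0-D3(BJ)/def2-TZVP//B3LYP-D3(BJ)/def2-SVP moves the barrier, counted from the reactant at its lowest located minimum, by 0.8 kcal/mol, which counts as about the same. For the other, in electronic energy in the gas phase, the change from B3LYP-D3(BJ)/def2-SVP to ωB97M-V/def2-TZVP//B3LYP-D3(BJ)/def2-SVP raises the barrier, counted from the reactant at its lowest located minimum, by 4.4 kcal/mol.

Now the barriers. At the geometry's own level the calculation finds a 31.2 kcal/mol barrier in electronic energy above the reactant at its lowest located minimum at B3LYP-D3(BJ)/def2-SVP in the gas phase. Next in the order used above stands a 34.3 kcal/mol barrier in electronic energy above the reactant at its lowest located minimum at M06-2X/6-31G(d)//B3LYP-D3(BJ)/def2-SVP in the gas phase. Its partner yields a 34.8 kcal/mol barrier in electronic energy above the reactant at its lowest located minimum at M06-2X/6-311+G(d,p)//B3LYP-D3(BJ)/def2-SVP in the gas phase. Then comes a 30.3 kcal/mol barrier in electronic energy above the reactant at its lowest located minimum at PBE0-D3(BJ)/def2-TZVP//B3LYP-D3(BJ)/def2-SVP in the gas phase. The list of barriers closes with a 35.6 kcal/mol barrier in electronic energy above the reactant at its lowest located minimum at ωB97M-V/def2-TZVP//B3LYP-D3(BJ)/def2-SVP in the gas phase.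

What does the step pay back once H9 has arrived at C3? At the geometry's own level the computed answer is a reaction energy of -7.3 kcal/mol in electronic energy between the separate, relaxed molecules of the two sides at B3LYP-D3(BJ)/def2-SVP in the gas phase. The single points follow in the same sequence, beginning with a reaction energy of -6.2 kcal/mol in electronic energy between the separate, relaxed molecules of the two sides at M06-2X/6-31G(d)//B3LYP-D3(BJ)/def2-SVP in the gas phase. Its partner has a reaction energy of -4.9 kcal/mol in electronic energy between the separate, relaxed molecules of the two sides at M06-2X/6-311+G(d,p)//B3LYP-D3(BJ)/def2-SVP in the gas phase. After that stands a reaction energy of -6.8 kcal/mol in electronic energy between the separate, relaxed molecules of the two sides at PBE0-D3(BJ)/def2-TZVP//B3LYP-D3(BJ)/def2-SVP in the gas phase. The remaining level returns a reaction energy of -4.6 kcal/mol in electronic energy between the separate, relaxed molecules of the two sides at ωB97M-V/def2-TZVP//B3LYP-D3(BJ)/def2-SVP in the gas phase.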